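`COc1ccc([N+:5]([BH3-:4])=[CH2:9])cc1>>COc1ccc([N:5]([BH2:4])[CH3:9])cc1`

`Clc1cccc([N+:5]([BH3-:4])=[CH2:9])c1>>Clc1cccc([N:5]([BH2:4])[CH3:9])c1`

The two reactions shown share their class: either one, taken from left to right as drawn, is a hydride shift from boron to carbon in the Lewis adduct of a borane and an imine.

In both reactions the reacting atoms are the same four: N5, B4, H4 and C9. The left-hand side of each reaction is a single molecule with two formal charges, positive on N5 and negative on B4. There N5 carries a double bond to the methylene carbon C9, a single bond to B4 and a single bond to a benzene ring, while B4 bears three hydrogens, H4 among them. The right-hand side of each reaction is again a single molecule, now without formal charges: N5 is bonded to B4, C9 and the ring, B4 bears two hydrogens, and C9 is a methyl carbon that includes H4. The H4-C9 bond is new on the right-hand side. The B4-H4 bond is gone, and C9-N5 drops to a single bond. The one group that is changed is the aryl group on N5: 4-methoxyphenyl in the 4-methoxyphenyl member, 3-chlorophenyl in the 3-chlorophenyl member. On both sides of each reaction this group sits directly on N5, an atom whose bonds change. Its ring substituent stands further off, the methoxy group para to the ring carbon bonded to N5 and the chlorine atom meta to it.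

Only the medium changes; the reaction energies stay electronic and at B3LYP-D3(BJ)/def2-SVP; a difference of 1.0 kcal/mol or less is too close to call; above that, the lower reaction energy is the more negative or less positive one; a reaction energy is, for both members, the difference between the reactant and the product, each at its lowest located minimum, left-hand side subtracted from right-hand side; structures are not part of the comparison: reactants and products are the gas-phase ones in both media. For the reaction energy in the gas phase the calculation returns -30.4 kcal/mol for the 4-methoxyphenyl member and -32.8 kcal/mol for the 3-chlorophenyl member; the two differ by 2.4 kcal/mol, with the 3-chlorophenyl member the lower. In a conductor-like polarizable continuum model of toluene the reaction energy of the 4-methoxyphenyl member is -27.2 kcal/mol and that of the 3-chlorophenyl member -29.5 kcal/mol; the 3-chlorophenyl member's reaction energy is the lower of the two, by 2.3 kcal/mol. On paper, the 3-chlorophenyl member's reaction forwards and the 4-methoxyphenyl member's backwards add up to an exchange, whose energy is the 3-chlorophenyl member's reaction energy less the 4-methoxyphenyl member's. The 4-methoxyphenyl member's reaction energy shifts by +3.2 kcal/mol between the gas phase and the conductor-like model of toluene; the 3-chlorophenyl member's shifts by +3.3 kcal/mol; the difference was -2.4 kcal/mol and becomes -2.3 kcal/mol: a change of 0.1 kcal/mol. For this class the count runs over 115 pairs, which draw on 80 reactions: by size, reaction energies shift by 3.0 kcal/mol in the median and differences change by 0.4 kcal/mol; eight in ten differences change by no more than 0.6 kcal/mol; of 79 pairs with a lower member in the gas phase, that member is still the lower in the conductor-like model of toluene in 72, the other one in none, and the call is too close in 7; that count includes this pair. For a pair of the class that was not counted, the difference in the conductor-like model of toluene can be put equal to the one in the gas phase, a rule that is off by 0.6 kcal/mol or less eight times out of ten; in 72 of the 79 ranked pairs the lower member stays the same; one reaction energy alone shifts by 3.0 kcal/mol in the median, at least double the 0.4 kcal/mol of a difference; the 0.6 kcal/mol reflects how the differences scatter, not how accurate the continuum model is. The rule, applied to this pair, misses by 0.1 kcal/mol, within the 0.6 kcal/mol allowed; in the gas phase as in the conductor-like model of toluene, the lower reaction energy belongs to the 3-chlorophenyl member.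

How often such an estimate holds was counted on some computed cases of the class; for further cases it may hold less often.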